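`CC[N+:4](=[CH2:2])[O-:6].NC(=O)[CH:1]=[CH2:5]>>CC[N:4]1[CH2:2][C@@H:1](C(N)=O)[CH2:5][O:6]1`

`COC(=O)C[N+:4](=[CH2:2])[O-:6].NC(=O)[CH:1]=[CH2:5]>>COC(=O)C[N:4]1[CH2:2][C@H:1](C(N)=O)[CH2:5][O:6]1`

One class holds both reactions shown: taken from left to right as drawn, either one is a 1,3-dipolar cycloaddition of a nitrone to an alkene.

Same in both, and worth noting for later: the alkene partner, with its carbamoyl group on C1 and a terminal methylene at C5. The left-hand side of each member is two separate molecules: that alkene and a nitrone. In the nitrone, C2 is doubly bonded to N4 and O6 is singly bonded to N4; N4 carries a formal plus charge and O6 a formal minus charge. The right-hand side of each member is one neutral molecule, built on a five-membered ring that runs N4, C2, C1, C5, O6 and back to N4. New on the right-hand side are C2-C1 and O6-C5, two bonds with no counterpart on the left-hand side. C2-N4 drops to a single bond, C1-C5 drops to a single bond, and the two formal charges are gone.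

The one changed group is the substituent on N4: ethyl in the ethyl member, (methoxycarbonyl)methyl in the (methoxycarbonyl)methyl member. It stands on N4 on both sides, directly on an atom whose bonds change, and outside the ring on the right-hand side. The carbon attached to N4 is a methylene in both members; the next atom out is a methyl carbon in the ethyl member and the ester carbonyl carbon in the (methoxycarbonyl)methyl member.

The level B3LYP-D3(BJ)/def2-SVP and the gas phase are common to the four reaction energies; the four numbers rest on the structures optimised at B3LYP-D3(BJ)/def2-SVP, on which the harmonic frequencies are computed at the same level; one definition serves both members: right-hand side less left-hand side, taken between the separate, relaxed molecules of the two sides; a difference of 1.0 kcal/mol or less is too close to call; above that, the lower reaction energy is the more negative or less positive one; the conditions behind a free energy are an ideal gas at 1 atm for each molecule, and 298.15 K; where two molecules become one, the free motion of two is traded for vibration in one, and the entropy so lost puts the reaction energy in free energy above the electronic one. In electronic energy, -31.5 kcal/mol is computed as the reaction energy of the ethyl member, -34.5 kcal/mol as that of the (methoxycarbonyl)methyl member: the (methoxycarbonyl)methyl member is lower in reaction energy by 3.0 kcal/mol. Taken in free energy, the reaction energy is -13.4 kcal/mol in the ethyl member's case and -16.7 kcal/mol in the (methoxycarbonyl)methyl member's; the difference comes to 3.3 kcal/mol, and the lower value belongs to the (methoxycarbonyl)methyl member. The difference, the (methoxycarbonyl)methyl member's reaction energy less the ethyl member's, is itself a reaction energy: that of a formal exchange, the (methoxycarbonyl)methyl member's reaction run forwards and the ethyl member's run backwards. Between electronic energy and free energy the shifts in reaction energy are +18.1 kcal/mol for the ethyl member, +17.8 kcal/mol for the (methoxycarbonyl)methyl member; with its sign, the difference is -3.0 kcal/mol before and -3.3 kcal/mol after the change, 0.3 kcal/mol apart. For 286 pairs from 353 reactions of the class, 0.5 kcal/mol is the median size of a difference's change, 17.5 kcal/mol that of a reaction energy's shift; in eight pairs out of ten the change is 1.0 kcal/mol or less; a lower member is named in electronic energy in 195 pairs; in free energy that member stays lower in 174, gives way in none, and the call is too close in 21; this pair is part of that count. For one more pair from the class, take the difference as it stands in electronic energy and use that value in free energy: eight pairs out of ten stay within 1.0 kcal/mol; the ranking is kept in 174 of 195 ranked pairs; the 0.5 kcal/mol of a difference compares with 17.5 kcal/mol for a reaction energy on its own: at least double; whether the harmonic treatment is right in itself, these counts do not say. The rule, applied to this pair, misses by 0.3 kcal/mol, within the 1.0 kcal/mol allowed; and the (methoxycarbonyl)methyl member keeps the lower reaction energy from electronic energy to free energy.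

How often such an estimate holds was counted on some computed cases of the class; for further cases it may hold less often.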